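The methyl member: `C[C:4]#[N+:9][S-:6].C[C:3](C)=[CH:2]C=O>>C[C:4]1=[N:9][S:6][C:3](C)(C)[C@H:2]1C=O`

The hydrogen member: `[CH:4]#[N+:9][S-:6].C[C:3](C)=[CH:2]C=O>>C[C:3]1(C)[S:6][N:9]=[CH:4][C@H:2]1C=O`

The two reactions shown share their class: either one, taken from left to right as drawn, is a 1,3-dipolar cycloaddition of a nitrile sulfide to an alkene.

Both reactions start from the same partner, an unsaturated aldehyde: a double bond C2-C3 with two methyl groups on C3, and on C2 one hydrogen and the aldehyde group. The other molecule on the left-hand side of each reaction is a nitrile sulfide, a chain of C4, N9 and S6 with a triple bond C4-N9, a formal plus charge on N9 and a formal minus charge on S6. The right-hand side of each reaction is a single molecule with a five-membered ring of three carbons, one nitrogen and one sulfur, and it carries no formal charges. In both members C4-C2 forms and S6-C3 forms, closing that ring. C2-C3 drops to a single bond and C4-N9 drops to a double bond; no pair of atoms bonded on the left-hand side comes apart. The one group changed is on C4: the methyl member has a methyl group there, the hydrogen member a hydrogen. C4 is an atom whose bonds change, and the group sits directly on it on both sides: at the end of the chain on the left-hand side, on the ring carbon bonded to C2 and N9 on the right-hand side.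

Both reaction energies are defined alike: the difference between the separate, relaxed molecules of the two sides, with the left-hand side subtracted; the level B3LYP-D3(BJ)/def2-SVP and the gas phase are common to the four reaction energies; the structures of reactants and products were optimised once, at B3LYP-D3(BJ)/def2-SVP, and their harmonic frequencies come from that level too; a difference of 1.0 kcal/mol or less is too close to call; above that, the lower reaction energy is the more negative or less positive one; in the free energies the temperature is 298.15 K and each molecule is an ideal gas at 1 atm; two molecules end as one in both reactions: translation and rotation are given up for vibration, a loss of entropy that the free energy counts and the electronic energy does not.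

For the reaction energy in electronic energy the calculation returns -36.0 kcal/mol for the methyl member and -38.6 kcal/mol for the hydrogen member: a difference of 2.6 kcal/mol, and the hydrogen member lies lower.

In free energy, -19.5 kcal/mol is computed as the reaction energy of the methyl member, -22.2 kcal/mol as that of the hydrogen member: a difference of 2.7 kcal/mol, and the hydrogen member lies lower.

Run the hydrogen member's reaction forwards and the methyl member's backwards, on paper: the energy of that exchange is the hydrogen member's reaction energy less the methyl member's.

On going from electronic energy to free energy the reaction energy of the methyl member shifts by +16.5 kcal/mol, the one of the hydrogen member by +16.4 kcal/mol; the difference between the two changes by 0.1 kcal/mol, from -2.6 kcal/mol to -2.7 kcal/mol.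

In this class, where 1,131 pairs of 621 reactions are counted, signs aside, the median is 17.4 kcal/mol for a reaction energy's shift and 0.7 kcal/mol for a difference's change, and 1.4 kcal/mol bounds the change in eight pairs out of ten; for the 879 pairs that can be ranked in electronic energy, the ranking in free energy is the same in 802, reversed in none and too close to call in 77; this pair is part of that count.

For a pair of the class that was not counted, carry the difference in electronic energy over unchanged; eight times out of ten the difference in free energy lies within 1.4 kcal/mol of that; the ranking is kept in 802 of 879 ranked pairs; one reaction energy alone shifts by 17.4 kcal/mol in the median, at least double the 0.7 kcal/mol of a difference; the 1.4 kcal/mol reflects how the differences scatter, not how accurate the harmonic treatment is.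

This pair's own difference changes by 0.1 kcal/mol between the two settings, within the rule's 1.4 kcal/mol; and the hydrogen member keeps the lower reaction energy from electronic energy to free energy.

How often such an estimate holds was counted on some computed cases of the class; for further cases it may hold less often.

B3LYP-D3(BJ)/def2-SVP puts the electronic reaction energies too high: on the same geometries ωB97M-V/def2-TZVP gives -45.4 kcal/mol for the methyl member and -47.6 kcal/mol for the hydrogen member.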